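`C[Se@@:2]([CH2:8][C:6](N1CCCC1)=[CH2:4])=[O:9]`

A: C4-O9 forms and C8-Se2 breaks in `C[Se@@:2]([CH2:8][C:6](N1CCCC1)=[CH2:4])=[O:9]>>C[Se:2][O:9][CH2:4][C:6](N1CCCC1)=[CH2:8]`.

B: Walk me through what the two drawings share and what they do not.

A: Both sides are drawn without formal charges. The methyl group is on Se2 on both sides, O9 is bonded to Se2 on both sides, and the pyrrolidine ring is attached through its nitrogen to C6 on both sides. On the left, C8 carries Se2, C6 is double-bonded to the methylene end C4, and Se2 bears a stereo mark. On the right, C4 carries O9, C6 is double-bonded to the methylene end C8, and the stereo mark is gone.

B: So the other bonds shift as well.

A: Yes. C6-C8 rises to a double bond, C4-C6 drops to a single bond, and Se2-O9 drops to a single bond.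

B: Give the step its name.

A: As drawn, from left to right, this step is a [2,3]-sigmatropic rearrangement of an allylic sulfoxide or selenoxide (the Mislow-Evans type). The reacting atoms Se2, O9, C4, C6 and C8 form a ring of five atoms at the transition state. The path runs in one stage.

B: Which conventions go with the numbers along that path?

A: Unless something else is named, an energy here is an electronic energy at B3LYP-D3(BJ)/def2-SVP in the gas phase and a barrier is counted from the minimum at the reactant end of the path. Bond orders are Wiberg bond orders in the IAO basis and charges are IAO charges.

B: Then take C4-O9 and C8-Se2 as the two bonds to read along the path.

A: In the calculation, at 1% of the stretch of the path in which the bonds change, the electronic energy at B3LYP-D3(BJ)/def2-SVP in the gas phase is 7.8 kcal/mol above the minimum at the reactant end of the path, with C4-O9 at 2.89 Å (bond order 0.03), C8-Se2 at 2.10 Å (0.73).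

B: Where does the transition state lie?

A: The transition state lies at 55% of the stretch of the path in which the bonds change. The saddle point carries a 15.9 kcal/mol barrier at B3LYP-D3(BJ)/def2-SVP in the gas phase, in electronic energy, above the minimum at the reactant end of the path. Next to it stands a 24.2 kcal/mol barrier at ωB97M-V/def2-TZVP//B3LYP-D3(BJ)/def2-SVP in the gas phase, in electronic energy, above the minimum at the reactant end of the path.

B: How far have the bond changes come there?

A: Judged by how far the bond changes have come at the transition state, 42% on average (under 40% early, over 60% late), the transition state is central; the per cent of the stretch says where it lies on the way, which is another measure.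

B: Which of the two bonds, the one forming or the one breaking, has come further at that point?

A: C8-Se2 is further along than C4-O9 at the transition state.

B: And do they change together or one after the other?

A: Along the path C8-Se2 changes before C4-O9. In detail, C8-Se2 reaches half of its change at 50% of the stretch of the path in which the bonds change, and C4-O9 reaches half of its change at 70% of that stretch.

B: Now read C4-O9 and C8-Se2 once more, at the other side of the stretch.

A: On that side, at 97% of the stretch of the path in which the bonds change, the electronic energy at B3LYP-D3(BJ)/def2-SVP in the gas phase is 2.1 kcal/mol below the minimum at the reactant end of the path, with C4-O9 at 1.53 Å (bond order 0.87), C8-Se2 at 2.87 Å (0.05). The path goes on beyond the point at 97% of that stretch: the energy there is still 13.9 kcal/mol above the minimum at the product end of the path. The step has a -16.0 kcal/mol reaction energy at B3LYP-D3(BJ)/def2-SVP in the gas phase, in electronic energy, between the minima at the two ends of the path.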